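All four paths start from the same two molecules: the diene `Cl[C:3]1=[CH:9][CH:6]=[CH:4]C1` and the unsaturated aldehyde `CC/[CH:2]=[CH:1]/C=O`. In the diene, C3 carries the chlorine, and C3 and C4 are its two ends, with C9 and C6 between them. In the aldehyde, C1 carries the aldehyde group and C2 carries the ethyl group. On every path, the reacting atoms form a ring of six atoms at the transition state, and in that transition state the aldehyde's carbonyl group is s-cis to the reacting C1-C2 double bond. In the same step, C9-C6 rises to a double bond, while C3-C9, C6-C4 and C1-C2 each drop to a single bond.

Where is the fork? It lies in which end of the diene meets which carbon of the aldehyde. On the ortho paths, C3-C1 and C4-C2 are the new bonds, as in `Cl[C:3]1=[CH:9][CH:6]=[CH:4]C1.CC/[CH:2]=[CH:1]/C=O>>CC[C@@H:2]1[C@@H:4]2C[C@@:3](Cl)([CH:9]=[CH:6]2)[C@H:1]1C=O`. On the meta paths, C3-C2 and C4-C1 are the new bonds, as in `Cl[C:3]1=[CH:9][CH:6]=[CH:4]C1.CC/[CH:2]=[CH:1]/C=O>>CC[C@H:2]1[C@@:3]2(Cl)C[C@H:4]([CH:6]=[CH:9]2)[C@@H:1]1C=O`. Each pairing then goes by two names, endo and exo. How far has each new bond come at each transition state, and how high is each barrier?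

Take the endo ortho path, which leads to `CC[C@@H:2]1[C@H:4]2[CH:6]=[CH:9][C@:3](Cl)(C2)[C@H:1]1C=O`. Charges are IAO charges and bond orders are Wiberg bond orders in the IAO basis, at B3LYP-D3(BJ)/def2-SVP. How far have its two new bonds come? At the saddle point, C3-C1 has made 22% of its change in bond order at the transition state of the endo ortho path, and C4-C2 has made 51% of its change in bond order. What energy does this structure lie at? Unless something else is named, an energy here is an electronic energy at ωB97M-V/def2-TZVP on geometries from B3LYP-D3(BJ)/def2-SVP in the gas phase, and a barrier is counted from the separated molecules. This path has a barrier on the endo ortho path of 15.0 kcal/mol in electronic energy above the separated molecules at ωB97M-V/def2-TZVP//B3LYP-D3(BJ)/def2-SVP in the gas phase.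

The exo ortho path makes the same two bonds and leads to `CC[C@@H:2]1[C@@H:1](C=O)[C@:3]2(Cl)[CH:9]=[CH:6][C@H:4]1C2`. How far have they come here? In the optimised structure, C3-C1 has made 26% of its change in bond order at the transition state of the exo ortho path, and C4-C2 has made 49% of its change in bond order. Its energy comes to a barrier on the exo ortho path of 15.7 kcal/mol in electronic energy above the separated molecules at ωB97M-V/def2-TZVP//B3LYP-D3(BJ)/def2-SVP in the gas phase.

Now the pairing changes. The endo meta path joins C3 to C2 and C4 to C1, and it leads to `CC[C@@H:2]1[C@@H:1](C=O)[C@H:4]2[CH:6]=[CH:9][C@:3]1(Cl)C2`. What do these two bonds look like at the saddle point? Here, C3-C2 has made 45% of its change in bond order at the transition state of the endo meta path, and C4-C1 has made 31% of its change in bond order. This path shows a barrier on the endo meta path of 16.5 kcal/mol in electronic energy above the separated molecules at ωB97M-V/def2-TZVP//B3LYP-D3(BJ)/def2-SVP in the gas phase.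

The exo meta path joins the same atoms and leads to `CC[C@@H:2]1[C@@H:1](C=O)[C@@H:4]2[CH:6]=[CH:9][C@@:3]1(Cl)C2`. How far have its bonds come? In this structure, C3-C2 has made 45% of its change in bond order at the transition state of the exo meta path, and C4-C1 has made 31% of its change in bond order. The calculation gives a barrier on the exo meta path of 14.7 kcal/mol in electronic energy above the separated molecules at ωB97M-V/def2-TZVP//B3LYP-D3(BJ)/def2-SVP in the gas phase.

How do the four barriers stand side by side? The series spans a range of 1.8 kcal/mol between the lowest and the highest value of the barrier in electronic energy above the separated molecules at ωB97M-V/def2-TZVP//B3LYP-D3(BJ)/def2-SVP in the gas phase in the series. What of the exo meta and endo ortho paths? The barrier in electronic energy above the separated molecules at ωB97M-V/def2-TZVP//B3LYP-D3(BJ)/def2-SVP in the gas phase of the exo meta path and that of the endo ortho path lie 0.3 kcal/mol apart, which counts as about the same. The exo meta path and the endo ortho path lie too close to name a winner. And the exo ortho path beside the exo meta path? The barrier in electronic energy above the separated molecules at ωB97M-V/def2-TZVP//B3LYP-D3(BJ)/def2-SVP in the gas phase of the exo ortho path and that of the exo meta path lie 1.0 kcal/mol apart, which counts as about the same. What of the two meta paths? From the exo meta path to the endo meta path the barrier in electronic energy above the separated molecules at ωB97M-V/def2-TZVP//B3LYP-D3(BJ)/def2-SVP in the gas phase goes up by 1.8 kcal/mol, from 14.7 kcal/mol to 16.5 kcal/mol.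

Where along the reaction do these saddle points stand? In the calculation, the transition state is early in all four paths. Which new bond has come further on the ortho paths? At the transition state of the endo ortho path, C3-C1 is less advanced than C4-C2, and at the transition state of the exo ortho path, C3-C1 is less advanced than C4-C2.

What charge does the carbon bearing the aldehyde group carry on the two paths with the closest barriers? The structures have C1 with a charge of -0.22 e at the transition state of the endo ortho path, and C1 with a charge of -0.21 e at the transition state of the exo meta path.

That leaves the products, and the energy of each reaction as a whole. How do the four paths compare there? Computed from the relaxed molecules, the values run in rising order of the reaction energy in electronic energy between the separate, relaxed molecules of the two sides at ωB97M-V/def2-TZVP//B3LYP-D3(BJ)/def2-SVP in the gas phase: the exo meta path, -29.1 kcal/mol; the endo ortho path, -28.0 kcal/mol, and the exo ortho path, -28.0 kcal/mol, and the endo meta path, -27.8 kcal/mol, about the same.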